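I start from the drawing: `O=C1CC[N+:1](=[CH2:7])[N-:6]1.N#CC[CH:8]=[CH2:2]>>N#CC[C@@H:8]1[CH2:7][N:1]2CCC(=O)[N:6]2[CH2:2]1`. The ring molecule holds a five-membered ring with a carbonyl group in it. N6 carries the negative charge and sits next to the carbonyl carbon. N1 carries the positive charge and holds C7, a methylene end, by a double bond. On the other molecule, C8 bears the cyanomethyl group, and C2 is the plain methylene end of the alkene. I pair the ends. C7-C8 forms. N6-C2 forms. C7-N1 drops to a single bond. C8-C2 drops to a single bond. N1 and N6 stay joined, so a new ring closes across them.

The step drawn here, read from left to right, is a 1,3-dipolar cycloaddition of an azomethine imine to an alkene.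

The transition state on this path has the exo shape, with cyanomethyl as the reference group. Now I have questions. How high is this saddle point? Counted from where? What happens to the number on the same structures at another level? What happens to it in a surrounding medium?

Before any energy I pin down the terms: the setting, unless another is named: electronic energy, ωB97M-V/def2-TZVP//B3LYP-D3(BJ)/def2-SVP, the gas phase, with a barrier measured from the separated molecules. On those terms the calculation gives a barrier of 9.8 kcal/mol in electronic energy above the separated molecules at ωB97M-V/def2-TZVP//B3LYP-D3(BJ)/def2-SVP in the gas phase.

The two partners can also sit together before they react, so I move the zero. Then the same saddle point carries a barrier of 21.3 kcal/mol in electronic energy above the complex of the two partners at ωB97M-V/def2-TZVP//B3LYP-D3(BJ)/def2-SVP in the gas phase. And how far apart do the two zeros lie on the level of the geometries? Counted from the complex of the two partners the barrier in electronic energy at B3LYP-D3(BJ)/def2-SVP in the gas phase is 13.7 kcal/mol higher than counted from the separated molecules. Keep basis-set superposition in mind: with a double-zeta basis, partners that sit close use each other's basis functions, so the complex and the saddle point both come out a few kcal/mol too low relative to the separated molecules.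

Now I keep the structures and change the method alone. Level after level on the same structures (the saddle point and the minima on both sides, from B3LYP-D3(BJ)/def2-SVP), the barrier in electronic energy above the separated molecules in the gas phase reads 5.5 kcal/mol at B3LYP-D3(BJ)/def2-SVP, 13.1 kcal/mol at B3LYP/6-31G(d), 4.8 kcal/mol at B3LYP-D3(BJ)/6-31G(d), 6.1 kcal/mol at M06-2X/6-31G(d) and 9.8 kcal/mol at ωB97M-V/def2-TZVP. I take the shifts one by one. With B3LYP-D3(BJ)/def2-SVP as the reference, B3LYP/6-31G(d)//B3LYP-D3(BJ)/def2-SVP gives a barrier, counted from the separated molecules, that is 7.6 kcal/mol higher, in electronic energy in the gas phase. Next, with B3LYP-D3(BJ)/def2-SVP as the reference, B3LYP-D3(BJ)/6-31G(d)//B3LYP-D3(BJ)/def2-SVP moves the barrier, counted from the separated molecules, by no more than 0.7 kcal/mol, in electronic energy in the gas phase: the two values count as about the same. Third, with B3LYP-D3(BJ)/def2-SVP as the reference, M06-2X/6-31G(d)//B3LYP-D3(BJ)/def2-SVP moves the barrier, counted from the separated molecules, by no more than 0.6 kcal/mol, in electronic energy in the gas phase: the two values count as about the same.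

What does a surrounding continuum do to the count? I begin with the polar nitrile solvent's two models: the barrier, counted from the separated molecules, rises by 5.0 kcal/mol on the way from the gas phase into a conductor-like polarizable continuum model of acetonitrile, at B3LYP-D3(BJ)/def2-SVP, in electronic energy, and the barrier, counted from the separated molecules, rises by 4.0 kcal/mol on the way from the gas phase into the SMD (solvation model based on density) continuum model of acetonitrile, at B3LYP-D3(BJ)/def2-SVP, in electronic energy. I go on to the other solvent: the barrier, counted from the separated molecules, rises by 2.5 kcal/mol on the way from the gas phase into a conductor-like polarizable continuum model of toluene, at B3LYP-D3(BJ)/def2-SVP, in electronic energy, and the barrier, counted from the separated molecules, rises by 1.8 kcal/mol on the way from the gas phase into the SMD (solvation model based on density) continuum model of toluene, at B3LYP-D3(BJ)/def2-SVP, in electronic energy.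

Where does the step lead? It ends at the ring-fused product `N#CC[C@@H]1CN2CCC(=O)N2C1`. I note a reaction energy that comes to -28.4 kcal/mol in electronic energy between the minima at the two ends of the path at B3LYP-D3(BJ)/def2-SVP in the gas phase. I end on a reaction energy that comes to -32.6 kcal/mol in electronic energy between the minima at the two ends of the path at ωB97M-V/def2-TZVP//B3LYP-D3(BJ)/def2-SVP in the gas phase.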